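`CCOC(=O)[C:5]#[N+:8][O-:2].CO[C:4]#[CH:3]`

As drawn, the ethyl ester group sits directly on C5, the carbon end of the C5-N8 triple bond in `CCOC(=O)[C:5]#[N+:8][O-:2]`; N8 carries a formal positive charge and is bonded to O2, which carries a formal negative charge. The other molecule, `[CH:3]#[C:4]OC`, has a methoxy group on C4 and a hydrogen on C3, the two ends of its C3-C4 triple bond. The right side holds one product, `CCOC(=O)[c:5]1[cH:3][c:4](OC)[o:2][n:8]1`. As drawn, from left to right, this step is a 1,3-dipolar cycloaddition of a nitrile oxide to an alkyne. Two bonds form between the two molecules. C5-C3 is a new bond and links the ester-bearing carbon to the hydrogen-bearing carbon of the alkyne. O2-C4 is a new bond and links the oxygen of the nitrile oxide to the methoxy-bearing carbon, which has two oxygen neighbours on the product side. The product's ring has five atoms, in the order C5, N8, O2, C4, C3. As drawn, no bond is gone outright: C5-N8 and C3-C4, each triple on the left side, stand as ring bonds on the right, each drawn double in a Kekulé form of the product. The formal charges of N8 and O2 are absent from the drawn product, a neutral ring compound. Each reaction energy is taken between the separate, relaxed molecules of the two sides; the comparison is of electronic energies in the gas phase; the geometries come from B3LYP-D3(BJ)/def2-SVP and stay the same at both levels. From B3LYP/def2-SVP to B3LYP-D3(BJ)/def2-SVP this step's reaction energy goes from -88.2 kcal/mol to -93.0 kcal/mol: a shift of -4.8 kcal/mol. Within the class, over 231 counted steps, the shift has its median at -7.0 kcal/mol; -8.5 kcal/mol to -5.4 kcal/mol holds eight of ten; this step, one of those counted, lies over that span. For a further step of this class, the estimate of the reaction energy at B3LYP-D3(BJ)/def2-SVP is the value at B3LYP/def2-SVP less 7.0 kcal/mol, allowing 1.6 kcal/mol, that span's farthest reach from its median; the margin tells how well the one level can stand in for the other in this class, not how accurate either is. For this step the rule yields -88.2 kcal/mol less 7.0 kcal/mol, that is -95.2 kcal/mol; the calculation at B3LYP-D3(BJ)/def2-SVP has -93.0 kcal/mol; the difference, 2.2 kcal/mol, is outside the margin.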